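Bonds to make and break in `F[CH2:9][C:8][Cl:7]>>F/[CH:9]=[CH:8]\[Cl:7]`: H9-C8 has to form, H9-C9 has to break. As drawn, from left to right, this step is a 1,2-shift of hydrogen in a singlet carbene. Start with the left side, `F[CH2:9][C:8][Cl:7]`. It is a chain of two carbons, with no ring and no formal charge drawn on any atom. C8 is the carbene centre: as drawn it has exactly two neighbours, C9 and Cl7, and it carries no hydrogen. C9 is a saturated carbon with four neighbours: the fluorine, H9, a second hydrogen that bears no label, and C8. So fluorine and chlorine start on different carbons, and both hydrogens start on the carbon with the fluorine. Note to self: the atom that changes partners is H9, which leaves C9 and ends on C8. The unnamed hydrogen appears in no bond change and stays on C9. The fluorine also stays on C9, and Cl7 stays on C8. Nothing enters or leaves, so both sides hold the same two carbons, two hydrogens, one fluorine and one chlorine. One bond to hydrogen forms and one breaks. Now the right side, `F/[CH:9]=[CH:8]\[Cl:7]`. What is new there: C9-C8 rises to a double bond, C8 bears the former H9 beside Cl7, and C9 is left with the fluorine and one hydrogen. The drawing also fixes the alkene's geometry, with the fluorine and Cl7 cis across the new double bond. Geometries from B3LYP-D3(BJ)/def2-SVP; on them electronic energies in the gas phase, barriers from the reactant at its lowest located minimum. Between B3LYP-D3(BJ)/def2-SVP and B3LYP-D3(BJ)/def2-TZVP this step's barrier moves by +1.3 kcal/mol: from 8.7 kcal/mol to 10.0 kcal/mol. Among the 117 steps of its class computed alike the median move is +1.0 kcal/mol; between +0.3 kcal/mol and +1.8 kcal/mol lie eight of ten: this step lies inside that span. A next step of this class computed alike: its barrier at B3LYP-D3(BJ)/def2-SVP plus the class's median, give or take 0.8 kcal/mol, is what to expect at B3LYP-D3(BJ)/def2-TZVP: it held in eight of ten or more of these steps. For this step too the sum came within the allowance: 9.7 kcal/mol, 0.3 kcal/mol from its barrier at B3LYP-D3(BJ)/def2-TZVP; with nothing added the two barriers lie 1.3 kcal/mol apart; this step is itself among the 117 steps counted.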